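In `COc1ccccc1[SiH2:4][CH2:8]/[CH:7]=[CH:6]/C>>COc1ccccc1[SiH2:4][C@@H:6](C)[CH:7]=[CH2:8]`, the silicon atom Si4 bears two hydrogens and an aryl ring, and that ring carries a methoxy group on the carbon next to the one bonded to Si4. The step drawn here, read from left to right, is a 1,3-silyl shift of an allylsilane. On the left, Si4 is joined to the methylene carbon C8. C8 is bonded to C7, and C7 carries one hydrogen and a double bond to C6. C6 stands at the other end of this three-carbon chain and bears one hydrogen and a methyl group. The double bond is drawn trans, with C8 and the methyl group on opposite sides. The carbon that silicon leaves, C8, therefore carries two hydrogens and no other substituent, and the carbon that receives silicon, C6, carries the methyl group. Two bonds at silicon change: Si4-C8 breaks and Si4-C6 forms. Within the carbon chain, the C7-C6 double bond drops to a single bond and C8-C7 rises to a double bond. The aryl ring, its methoxy group and the two hydrogens on Si4 stand outside the bonds that change, and the aryl ring is the one ring on either side of the reaction. New in the product is the bond from Si4 to C6, which now bears silicon, a methyl group, one hydrogen and C7. These are four different substituents, so C6 is a stereocentre, drawn with one defined configuration, and the reactant has no such centre. C7 and C8 now make up a terminal vinyl group, with C8 as its methylene end. Geometries from B3LYP-D3(BJ)/def2-SVP; on them electronic energies in the gas phase, barriers from the reactant at its lowest located minimum. 52.7 kcal/mol at B3LYP/def2-SVP, 52.7 kcal/mol at B3LYP-D3(BJ)/def2-SVP: this step's barrier moves by 0.0 kcal/mol between the two. The 34 steps of its class computed alike show -1.9 kcal/mol in the median for that change, eight of ten between -2.8 kcal/mol and -0.3 kcal/mol: this step lies over the upper end of that span. For a next step of this class computed alike: add the class's median to the barrier at B3LYP/def2-SVP and allow for 1.6 kcal/mol: so near the sum came to the barrier at B3LYP-D3(BJ)/def2-SVP in eight of ten or more of these steps. For this step the sum did not come within the allowance: 50.8 kcal/mol, 1.9 kcal/mol from its barrier at B3LYP-D3(BJ)/def2-SVP.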